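What could the forecaster see, and what was hidden? It saw the drawn structures, the list of bonds that change, the method and the medium. It saw no energy, no length and no bond order. The starting point is `C=C(C)[CH:3]([C-:8]=[NH2+:5])[NH2:4]`, and the end point is `C=C(C)[CH:3]=[C:8]([NH2:4])[NH2:5]`. As drawn, C8 carries a formal negative charge and is doubly bonded to N5, which carries the formal positive charge. The amino nitrogen N4 sits on the neighbouring carbon C3. In the step C8-N4 forms and N4-C3 breaks, so the amino group moves from one carbon to the next. Both nitrogen atoms then stand on C8, and C8-C3 rises to a double bond next to the isopropenyl group.

From these drawings the forecaster reasoned that C8 would behave as a carbene centre with room for the lone pair of N4. It reasoned that a group migrating with its own lone pair should move easily. Against this, the forecaster argued that N5 would already feed electron density to C8, and that this should make the climb harder. The forecaster concluded that the barrier would lie between these two pulls. It expected the step to release a great deal of energy, and it inferred that the transition state should therefore look like the starting structure. The new bond was expected to be still long there, and the breaking bond was expected to be stretched only a little beyond a single bond.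

What has to be known to test the geometry? The length of the new bond at the saddle point comes at once: the optimised structure has C8-N4 at 1.46 Å at the transition state. The forecast of 1.95 Å for C8-N4 is 0.49 Å longer than the calculated value. For reference, the finished molecule shows C8-N4 at 1.39 Å at the product end of the path.

And the bond that has to go? It starts as N4-C3 at 1.47 Å at the reactant end of the path, and the saddle point shows N4-C3 at 1.83 Å at the transition state. On this length, the forecast of 1.60 Å for N4-C3 is 0.23 Å shorter than the calculated value.

Lengths alone do not say how far a bond has come; bond orders do. A word on what these mean: the charges are IAO charges and the bond orders are of Wiberg's kind, in the IAO basis, at B3LYP-D3(BJ)/def2-SVP. By this count, C8-N4 has made 85% of its change in bond order at the transition state, while N4-C3 has made 47% of its change in bond order. The two bonds that only change their order appear as C8-N5 with a bond order of 1.12 and C8-C3 with a bond order of 1.18. Does nitrogen change its charge on the way? The migrating atom goes from N4 with a charge of -0.54 e at the reactant end of the path to N4 with a charge of -0.34 e at the transition state. Averaging over the pair, the two forming and breaking bonds have made 66% of their change in bond order on average. Where does that place the saddle point on the path? The blind forecast that the transition state would be early does not hold: this is a late transition state.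

Was the step at least as energy-releasing as supposed? An energy needs its convention: energies are given in electronic energy at M06-2X/def2-TZVP//B3LYP-D3(BJ)/def2-SVP in the gas phase, unless something else is named, and a barrier is counted from the minimum at the reactant end of the path. The calculation finds a reaction energy in electronic energy between the minima at the two ends of the path at M06-2X/def2-TZVP//B3LYP-D3(BJ)/def2-SVP in the gas phase that comes to -46.6 kcal/mol.

How high, then, is the climb, and does the answer depend on the functional? One functional yields a barrier in electronic energy above the minimum at the reactant end of the path at B3LYP-D3(BJ)/def2-SVP in the gas phase that comes to 39.0 kcal/mol. A second yields a barrier in electronic energy above the minimum at the reactant end of the path at ωB97M-V/def2-TZVP//B3LYP-D3(BJ)/def2-SVP in the gas phase that comes to 43.9 kcal/mol. The reference method puts it as a barrier in electronic energy above the minimum at the reactant end of the path at M06-2X/def2-TZVP//B3LYP-D3(BJ)/def2-SVP in the gas phase that comes to 42.6 kcal/mol. The blind forecast of 26.0 kcal/mol for the barrier in electronic energy above the minimum at the reactant end of the path at M06-2X/def2-TZVP//B3LYP-D3(BJ)/def2-SVP in the gas phase lies 16.6 kcal/mol under the calculated value.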